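Reading `C[c:4]1[n:8][n:3][cH:11][n:9][n:10]1.CC[C:1]#[CH:7]>>CC[C:1]1=[CH:7][C@@H:11]2[N:3]=[N:8][C@@:4]1(C)[N:10]=[N:9]2`, the bonds to make are C4-C1 and C11-C7, and none has to break outright. As drawn, from left to right, this step is a Diels-Alder reaction of an azine with an alkyne. The azine is a tetrazine with one methyl group, a six-membered ring of four nitrogens and two carbons. The alkyne is a terminal one with an ethyl group on its inner carbon. In the ring, C4 carries the methyl group and C11 carries a hydrogen. In the alkyne, C1 carries the ethyl group and C7 carries a hydrogen. The new bond C4-C1 joins the two carbons that carry alkyl groups, and the new bond C11-C7 joins the two that carry hydrogen. C1-C7, a triple bond in the alkyne, is a double bond in the product. N8-N3 rises to a double bond, and N10-N9 rises to a double bond. Each of C4-N8, C4-N10, N3-C11 and N9-C11 drops to a single bond. The product is a bicyclic molecule with C4 and C11 as its bridgeheads, and three two-atom bridges link them: one through C1 and C7, one through N8 and N3, and one through N10 and N9.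

Each reaction energy is taken between the separate, relaxed molecules of the two sides; all energies are electronic energies in the gas phase; both levels are run on one set of geometries, from B3LYP-D3(BJ)/def2-SVP. For this step the calculation gives a reaction energy of -39.9 kcal/mol at B3LYP-D3(BJ)/def2-SVP and of -34.5 kcal/mol at B3LYP-D3(BJ)/def2-TZVP; that is a shift of +5.4 kcal/mol. Within the class, over 182 counted steps, the same change of level shifts the reaction energy by +5.2 kcal/mol in the median, by +4.1 kcal/mol to +6.1 kcal/mol in eight of ten; among those counted, this step lies inside that span. Given a further step of the class, add 5.2 kcal/mol to the value at B3LYP-D3(BJ)/def2-SVP, and the result estimates that step's reaction energy at B3LYP-D3(BJ)/def2-TZVP, with a margin of 1.1 kcal/mol (how far that span reaches from its median); what the margin covers is the shift's spread among the counted steps, not the error of either level. Worked on this step, -39.9 kcal/mol plus 5.2 kcal/mol makes -34.7 kcal/mol; the calculation at B3LYP-D3(BJ)/def2-TZVP has -34.5 kcal/mol; the difference, 0.2 kcal/mol, is inside the margin; taken over unchanged, the value at B3LYP-D3(BJ)/def2-SVP would lie 5.4 kcal/mol from the one at B3LYP-D3(BJ)/def2-TZVP.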